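`C=C[N:3]=[N+:4]=[N-:7].N#Cc1cccc([C:9]#[CH:1])c1`

Let us start at the board with what is drawn. The alkyne is `[CH:1]#[C:9]c1cccc(C#N)c1`: its terminal carbon C1 carries a hydrogen, and its inner carbon C9 carries a benzene ring with a cyano group meta to the alkyne. The other partner is an azide, a chain of three nitrogens that we label N3, N4 and N7. N7 stands at the free end, N4 in the middle, and N3 carries the group that we are going to vary. For the vinyl member the whole change is `C=C[N:3]=[N+:4]=[N-:7].N#Cc1cccc([C:9]#[CH:1])c1>>C=C[n:3]1[n:4][n:7][cH:1][c:9]1-c1cccc(C#N)c1`.

Reading across that arrow, we see two bonds form, N3-C9 and N7-C1. The product as drawn has a ring of five atoms, made up of the three nitrogens with C1 and C9. The group on N3 ends up on a ring nitrogen bonded to C9, and C9 keeps its benzene ring.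

Now we put the five azides side by side. The alkyne is the same throughout, and only the group on N3 changes. That group sits directly on N3, one of the atoms that takes up a new bond. The vinyl member, `C=C[N:3]=[N+:4]=[N-:7]`, stands apart as drawn: its N3 is bonded to a carbon that carries a double bond. The other four all put a saturated carbon on N3. In methyl, `C[N:3]=[N+:4]=[N-:7]`, that carbon carries only hydrogens. In ethyl, `CC[N:3]=[N+:4]=[N-:7]`, it carries one further carbon with nothing beyond it but hydrogens. In methoxymethyl, `COC[N:3]=[N+:4]=[N-:7]`, it carries an oxygen, and in allyl, `C=CC[N:3]=[N+:4]=[N-:7]`, it carries a further carbon that starts a double bond. So we have one group with its double bond right on N3, one with a double bond a carbon removed, and one with an oxygen a carbon removed.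

What would one expect from these drawings alone? The forecaster reasoned that the group on N3 would decide the ranking, with the alkyne the same in all five. The forecaster pictured the filled orbital of the azide on N7 meeting the empty orbital of the alkyne on C1. It reasoned that whatever raised that filled orbital should lower the barrier, and that whatever withdrew density from the azide or tied up its pi system in conjugation should raise it. Methyl should come lowest, as a small and mildly donating group. Ethyl should sit just above methyl, with slightly greater donation set against a larger group near the aryl ring. Allyl should come next, with a double bond that would withdraw a little and offer no useful conjugation. Methoxymethyl should come higher still. The forecaster thought that its oxygen would pull density out of the azide and weaken the key interaction. Vinyl was expected to have the highest barrier. The forecaster argued that its conjugation with the azide would stabilize the reactant and would be partly given up on the way to the transition structure.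

Now we want energies on the board. What follows is electronic energy at ωB97M-V/def2-TZVP on geometries from B3LYP-D3(BJ)/def2-SVP in the gas phase, with each barrier counted from the separated molecules, wherever nothing else is named. The blind forecast that the barriers would rise in the order the methyl member, the ethyl member, the allyl member, the methoxymethyl member and the vinyl member holds as far as the calculation tells them apart: in rising order of the barrier in electronic energy above the separated molecules at ωB97M-V/def2-TZVP//B3LYP-D3(BJ)/def2-SVP in the gas phase: the methoxymethyl member, 17.7 kcal/mol, and the ethyl member, 17.9 kcal/mol, and the allyl member, 18.2 kcal/mol, and the methyl member, 18.7 kcal/mol, about the same; the vinyl member, 19.8 kcal/mol. Beside these we write down a range of 2.1 kcal/mol between the lowest and the highest value of the barrier in electronic energy above the separated molecules at ωB97M-V/def2-TZVP//B3LYP-D3(BJ)/def2-SVP in the gas phase in the series.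

With the barriers up, we ask what else changes from member to member, one quantity at a time. We begin with the reaction energy, the gap between the two ends of the arrow. In rising order of the reaction energy in electronic energy between the separate, relaxed molecules of the two sides at ωB97M-V/def2-TZVP//B3LYP-D3(BJ)/def2-SVP in the gas phase: the allyl member, -74.9 kcal/mol, and the methoxymethyl member, -74.6 kcal/mol, and the ethyl member, -74.3 kcal/mol, and the methyl member, -74.2 kcal/mol, about the same; the vinyl member, -70.4 kcal/mol.

Now we leave the end points and go to the saddle point itself. We want to know how far the two new bonds have come there, and for that we need a yardstick. By bond order is meant the Wiberg bond order in the IAO basis, at B3LYP-D3(BJ)/def2-SVP. The transition state is early in all five members. We can write the progress beside each name. On average the two forming bonds stand at 22% of their change in bond order at the transition state of the vinyl member, and on average the two forming bonds stand at 23% of their change in bond order at the transition state of the methoxymethyl member. On average the two forming bonds stand at 22% of their change in bond order at the transition state of the methyl member, on average the two forming bonds stand at 22% of their change in bond order at the transition state of the ethyl member, and on average the two forming bonds stand at 22% of their change in bond order at the transition state of the allyl member.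

An average hides the two bonds from each other, so we split them and draw the distances. Vinyl goes up on the left of the board. N3-C9 at the transition state of the vinyl member, 2.26 Å, is longer than N7-C1, 2.09 Å. The four with a saturated carbon on N3 go beside it. Here we draw N3-C9 at 2.22 Å and N7-C1 at 2.13 Å at the transition state of the ethyl member and N3-C9 at 2.22 Å and N7-C1 at 2.13 Å at the transition state of the allyl member. Next to these stand N3-C9 at 2.23 Å and N7-C1 at 2.12 Å at the transition state of the methyl member and N3-C9 at 2.23 Å and N7-C1 at 2.11 Å at the transition state of the methoxymethyl member.

One number per member can carry how evenly the pair changes. We note a synchronicity of 0.87 at the transition state of the vinyl member and a synchronicity of 0.91 at the transition state of the methoxymethyl member. The remaining entries are a synchronicity of 0.92 at the transition state of the methyl member, a synchronicity of 0.92 at the transition state of the ethyl member and a synchronicity of 0.92 at the transition state of the allyl member. For four of the members we can also compare the two new bonds directly. At the transition state of the methyl member, N7-C1 and N3-C9 are about equally far along, and N7-C1 and N3-C9 are about equally far along at the transition state of the ethyl member. At the transition state of the allyl member, N7-C1 and N3-C9 are about equally far along, and N7-C1 and N3-C9 are about equally far along at the transition state of the methoxymethyl member.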